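`CC/[C:8](=[N:4]\c1ccco1)[N:6](C)[C:7](C)=O`

One bond has to be made and one broken: C7-N4 forms and C7-N6 breaks, as drawn in `CC/[C:8](=[N:4]\c1ccco1)[N:6](C)[C:7](C)=O>>CC/[C:8]([N:4](c1ccco1)[C:7](C)=O)=[N:6]\C`. C7 is the carbonyl carbon of the acetyl group. On the left it is bonded to N6, which also carries a methyl group and is joined to C8, while N4 carries the furan ring and is doubly bonded to C8. On the right the acetyl group stands on N4, beside the furan ring. N6-C8 rises to a double bond and C8-N4 drops to a single bond. The step drawn here, read from left to right, is a 1,3-shift of an acyl group between the two nitrogens of an amidine.

The saddle point and the minima on both sides were optimised at B3LYP-D3(BJ)/def2-SVP, and every other level here is a single point on those geometries. As someone who plans reactions, I have three questions. How high is the barrier for moving the acetyl group? What energy separates the two ends of the step? How far does each number shift when the level is swapped?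

Unless something else is named, an energy here is an electronic energy at B3LYP-D3(BJ)/def2-SVP in the gas phase and a barrier is counted from the reactant at its lowest located minimum. The calculation finds a barrier of 31.8 kcal/mol at B3LYP-D3(BJ)/def2-SVP in the gas phase, in electronic energy, above the reactant at its lowest located minimum. For the step as a whole it has a reaction energy of 7.9 kcal/mol at B3LYP-D3(BJ)/def2-SVP in the gas phase, in electronic energy, between the reactant and the product, each at its lowest located minimum.

Now the basis set alone: B3LYP-D3(BJ)/6-31G(d) keeps the functional of the geometry's level and swaps its basis set. On those geometries the calculation yields a barrier of 31.9 kcal/mol at B3LYP-D3(BJ)/6-31G(d)//B3LYP-D3(BJ)/def2-SVP in the gas phase, in electronic energy, above the reactant at its lowest located minimum. The whole step comes to a reaction energy of 7.5 kcal/mol at B3LYP-D3(BJ)/6-31G(d)//B3LYP-D3(BJ)/def2-SVP in the gas phase, in electronic energy, between the reactant and the product, each at its lowest located minimum. How far is that barrier from the starting one? In electronic energy in the gas phase, the change from B3LYP-D3(BJ)/def2-SVP to B3LYP-D3(BJ)/6-31G(d)//B3LYP-D3(BJ)/def2-SVP moves the barrier, counted from the reactant at its lowest located minimum, by 0.1 kcal/mol: the two values count as about the same.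

Next I keep the basis set and swap the functional, which brings in PBE0-D3(BJ)/def2-SVP. The step then carries a barrier of 30.4 kcal/mol at PBE0-D3(BJ)/def2-SVP//B3LYP-D3(BJ)/def2-SVP in the gas phase, in electronic energy, above the reactant at its lowest located minimum. Its two ends come out with a reaction energy of 7.6 kcal/mol at PBE0-D3(BJ)/def2-SVP//B3LYP-D3(BJ)/def2-SVP in the gas phase, in electronic energy, between the reactant and the product, each at its lowest located minimum. And the barrier against the starting one? In electronic energy in the gas phase, the change from B3LYP-D3(BJ)/def2-SVP to PBE0-D3(BJ)/def2-SVP//B3LYP-D3(BJ)/def2-SVP lowers the barrier, counted from the reactant at its lowest located minimum, by 1.4 kcal/mol.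

Then comes ωB97M-V/def2-TZVP, which differs from the geometry's level in both functional and basis set. On the same geometries the step carries a barrier of 30.3 kcal/mol at ωB97M-V/def2-TZVP//B3LYP-D3(BJ)/def2-SVP in the gas phase, in electronic energy, above the reactant at its lowest located minimum. For the whole step the calculation has a reaction energy of 3.9 kcal/mol at ωB97M-V/def2-TZVP//B3LYP-D3(BJ)/def2-SVP in the gas phase, in electronic energy, between the reactant and the product, each at its lowest located minimum. What happens to the barrier this time? In electronic energy in the gas phase, the change from B3LYP-D3(BJ)/def2-SVP to ωB97M-V/def2-TZVP//B3LYP-D3(BJ)/def2-SVP lowers the barrier, counted from the reactant at its lowest located minimum, by 1.5 kcal/mol.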